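For `C[C:9](C)([C-:1]=[NH2+:4])[C:2](=O)O>>C[C:9](C)=[C:1]([C:2](=O)O)[NH2:4]`, which bonds have to be made and broken, and how does the barrier of the step stand between two kinds of calculation? The bonds that change in this step: a carbon-carbon bond forms, a carbon-carbon bond breaks, a carbon-carbon single bond becomes a double bond and a carbon-nitrogen double bond becomes a single bond; the members of its class, steps that start from one molecule, drawn from a public data set and recomputed here, share this pattern. Of a structure only the changing bonds, and which of them have an atom in common, decide on membership; 10 non-hydrogen atoms is the largest member's size. C2-C1 has to be made and C2-C9 has to be broken, which carries the carboxylic acid carbon C2 from C9 across to its neighbour C1. The reactant is a neutral molecule with two opposite formal charges on adjacent atoms: C1 bears the negative charge and no hydrogen, and N4 bears the positive charge and two hydrogens, with a double bond between them. As drawn, C1 has just two neighbours, C9 and N4. C9 is a quaternary carbon, bonded to two methyl groups, to C1 and to C2. C2 has one doubly bonded oxygen and one hydroxyl oxygen. C1-N4 drops to a single bond and C1-C9 rises to a double bond. At the saddle point C1, C2 and C9 form a ring of three atoms, and N4 lies outside it. New in the product is an uncharged alkene, with two methyl groups on C9 at one end and, on C1 at the other, the carboxylic acid group and an amino group. Gas phase, electronic energies, barriers from the minimum at the reactant end of the path; the geometries come from B3LYP-D3(BJ)/def2-SVP. At M06-2X/def2-TZVP this step's barrier is 27.6 kcal/mol, at ωB97M-V/def2-TZVP 29.4 kcal/mol: a move by +1.8 kcal/mol. In its class, 137 steps computed alike, the same change comes to +2.1 kcal/mol in the median and to between +1.2 kcal/mol and +2.8 kcal/mol in eight of ten: this step lies inside that span. What carries over to a next step computed alike is the barrier at M06-2X/def2-TZVP plus the class's median, with an allowance of 0.9 kcal/mol, as an estimate of the barrier at ωB97M-V/def2-TZVP: it held in eight of ten or more of these steps. On this step itself the barrier at M06-2X/def2-TZVP lies 1.8 kcal/mol from the one at ωB97M-V/def2-TZVP; the median added brings it to 29.7 kcal/mol, 0.3 kcal/mol away: within the allowance. This step is one of the 137 steps counted.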